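`C[CH:7](C)[CH:8]=O.N/[CH:3]=[CH:4]\N`

Notes to self: at the saddle point the reacting atoms C7, C3, C4 and C8 form a ring of four atoms, in that order around it, in the reaction `C[CH:7](C)[CH:8]=O.N/[CH:3]=[CH:4]\N>>C[CH:7](C)[C@H:3](N)[C@H:4](N)[CH:8]=O`. Two carbon-carbon bonds form, a carbon-carbon bond breaks and a carbon-carbon double bond becomes a single bond: this pattern the step shares with the other members of its class, steps that start from two molecules, all from a public data set, all recomputed at one level. Of a structure only the changing bonds, and which of them have an atom in common, decide on membership; 10 non-hydrogen atoms is the largest member's size.

One molecule, `C[CH:7](C)[CH:8]=O`, is isobutyraldehyde: C7 carries two methyl groups and one hydrogen, and it is bonded to the aldehyde carbon C8, which bears one hydrogen and the double-bonded oxygen. The other, `N/[CH:3]=[CH:4]\N`, is an ethene with one amino group on each carbon: C3 and C4 share the double bond, each carries one amino group and one hydrogen, and the two amino groups are drawn cis. On the isobutyraldehyde side C7-C8 breaks; C7-C3 forms and C8-C4 forms; and on the ethene side C4-C3 drops to a single bond. In the product C3 bears an isopropyl group, an amino group and a hydrogen, while C4 bears a formyl group, an amino group and a hydrogen, and both carbons are drawn as new stereocentres.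

Both barriers count from the separated molecules, at B3LYP-D3(BJ)/def2-SVP in the gas phase, with geometries and harmonic frequencies of that level; in this class two molecules meet at the saddle point. A barrier with zero-point energy is the electronic barrier plus the change in the energy that vibrations retain at absolute zero. With zero-point energy the barrier of this step reads 44.6 kcal/mol, in electronic energy 42.8 kcal/mol: they differ by the correction, +1.8 kcal/mol. +0.9 kcal/mol is the median correction over 186 of the class's steps, and +0.1 kcal/mol to +1.5 kcal/mol holds four in five of them; the step told here lies over that range. On a further step of the class add 0.9 kcal/mol to the electronic barrier and keep a margin of 0.8 kcal/mol: that held in at least four of five counted steps. Here: 42.8 kcal/mol plus 0.9 kcal/mol makes 43.7 kcal/mol, against 44.6 kcal/mol computed: 0.9 kcal/mol apart, outside the margin. For steps much like this one the more reliable ωB97M-V/def2-TZVP puts the electronic barrier about 6 kcal/mol higher than B3LYP-D3(BJ)/def2-SVP does, which would make it about 49 kcal/mol for this step.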